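`CC[C:6]1=[CH:2][CH2:1][S:4][CH:9]=[CH:8]1`

Take S4-C1 and its neighbours: which bonds have to be made and broken in `CC[C:6]1=[CH:2][CH2:1][S:4][CH:9]=[CH:8]1>>CC/[C:6]([CH:2]=[CH2:1])=[CH:8]/[CH:9]=[S:4]`?

As drawn, from left to right, this step is a six-electron ring opening of a 2H-thiopyran, in which the bond from sulfur to the saturated ring carbon breaks, to an open-chain thiocarbonyl compound with a cis middle double bond.

Look at the reactant. You have a six-membered ring of S4, C1, C2, C6, C8 and C9, with double bonds C2-C6 and C8-C9. What sits on these atoms? C1 is a methylene carbon with two hydrogens, C6 carries the ethyl group, and C2, C8 and C9 carry one hydrogen each, while S4 has its two ring bonds and no substituent. What breaks? S4-C1 breaks, and the ring opens. What is made? S4-C9 rises to a double bond, C1-C2 rises to a double bond and C6-C8 rises to a double bond, while C2-C6 drops to a single bond and C8-C9 drops to a single bond. In the open chain, C1 is a terminal methylene group, S4 is bonded to C9 alone, and C6 bears a vinyl group beside its ethyl group.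

Counted from the reactant at its lowest located minimum: electronic energies, gas phase, geometries from B3LYP-D3(BJ)/def2-SVP throughout. From B3LYP-D3(BJ)/def2-SVP to B3LYP-D3(BJ)/def2-TZVP this step's barrier goes from 23.7 kcal/mol to 24.1 kcal/mol: by +0.4 kcal/mol. In its class 290 steps are computed alike, median move +0.3 kcal/mol; eight of ten moves range from +0.1 kcal/mol to +0.7 kcal/mol: this step lies inside that span. In the median the class hardly moves, by +0.3 kcal/mol: what matters is the allowance; for a next step of this class computed alike, add the class's median to its barrier at B3LYP-D3(BJ)/def2-SVP and allow 0.4 kcal/mol either way for the barrier at B3LYP-D3(BJ)/def2-TZVP: no fewer than eight of ten counted steps lay within the allowance. If nothing is added, this step's barrier at B3LYP-D3(BJ)/def2-SVP is 0.4 kcal/mol off the one at B3LYP-D3(BJ)/def2-TZVP; adding the median gives 24.0 kcal/mol and leaves 0.1 kcal/mol: within the allowance. This step is one of the 290 steps counted. B3LYP-D3(BJ)/def2-TZVP puts this step's barrier too low: on the same geometries ωB97M-V/def2-TZVP gives 31.4 kcal/mol.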